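`CC(C)C[N+:6]([B-:3](F)(F)[CH2:4][CH:7]=[CH2:1])=[CH2:2]`

I start with the drawing. B3 carries two fluorines and the allyl chain, bound through C4. N6 carries a branched four-carbon group and, by a double bond, the methylene end C2. B3 and N6 are bonded to each other, with a formal minus on boron and a formal plus on nitrogen. The chain runs on from C4 to C7, and C7 holds the methylene end C1 by a double bond. So six atoms lie in a row: C1, C7, C4, B3, N6, C2.

The reaction as drawn is `CC(C)C[N+:6]([B-:3](F)(F)[CH2:4][CH:7]=[CH2:1])=[CH2:2]>>CC(C)C[N:6]([B:3](F)F)[CH2:2][CH2:1][CH:7]=[CH2:4]`.

C1-C2 forms and C4-B3 breaks. C7-C4 rises to a double bond. C1-C7 drops to a single bond, and so does N6-C2. As drawn, from left to right, this step is a transfer of the allyl group from boron to the imine carbon within the adduct of an allylborane with an imine, over a ring of six, giving an aminoborane. At the transition state the reacting atoms form a ring of six, in a boat.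

How high is that saddle point? And which of its several numbers do I call the barrier? I commit to one setting: the setting, unless another is named: electronic energy, ωB97M-V/def2-TZVP//B3LYP-D3(BJ)/def2-SVP, the gas phase, with a barrier measured from the reactant at its lowest located minimum. My starting figure is a 15.6 kcal/mol barrier at ωB97M-V/def2-TZVP//B3LYP-D3(BJ)/def2-SVP in the gas phase, in electronic energy, above the reactant at its lowest located minimum.

Now I walk through the kinds of energy, one rung at a time. The first rung brings a 15.7 kcal/mol barrier at ωB97M-V/def2-TZVP//B3LYP-D3(BJ)/def2-SVP in the gas phase, in electronic energy with zero-point energy, above the reactant at its lowest located minimum. The second brings a 15.0 kcal/mol barrier at ωB97M-V/def2-TZVP//B3LYP-D3(BJ)/def2-SVP in the gas phase, in enthalpy, above the reactant at its lowest located minimum. The third takes me to a 17.3 kcal/mol barrier at ωB97M-V/def2-TZVP//B3LYP-D3(BJ)/def2-SVP in the gas phase, in free energy (harmonic, 1 atm), above the reactant at its lowest located minimum. I switch the standard state and write down a 17.3 kcal/mol barrier at ωB97M-V/def2-TZVP//B3LYP-D3(BJ)/def2-SVP in the gas phase, in free energy (harmonic, 1 M), above the reactant at its lowest located minimum.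

The soft vibrations come next. The treatment of low modes after Grimme places each vibration's entropy between that of a harmonic oscillator and that of a free rotor, the softer the vibration the closer to the rotor, and it keeps zero-point energy and enthalpy harmonic. With that treatment I reach a 16.7 kcal/mol barrier at ωB97M-V/def2-TZVP//B3LYP-D3(BJ)/def2-SVP in the gas phase, in free energy (low modes after Grimme, 1 atm), above the reactant at its lowest located minimum. I switch the standard state once more and settle on a 16.7 kcal/mol barrier at ωB97M-V/def2-TZVP//B3LYP-D3(BJ)/def2-SVP in the gas phase, in free energy (low modes after Grimme, 1 M), above the reactant at its lowest located minimum.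

Where does the count begin? The saddle point also stands at a 14.4 kcal/mol barrier at ωB97M-V/def2-TZVP//B3LYP-D3(BJ)/def2-SVP in the gas phase, in electronic energy, above the minimum at the reactant end of the path.

Last question: where does the step lead?

The step has a reaction energy of -26.3 kcal/mol at ωB97M-V/def2-TZVP//B3LYP-D3(BJ)/def2-SVP in the gas phase, in electronic energy, between the minima at the two ends of the path. The step shows a reaction energy of -25.7 kcal/mol at B3LYP-D3(BJ)/def2-SVP in the gas phase, in electronic energy, between the minima at the two ends of the path.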